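Where between reactant and product does the saddle point of this step lie? Let us put the reaction on the board: `[BH3-:7][NH3+:6].C[C@H](c1c(F)c(F)c(F)c(F)c1F)[CH:4]=[O:8]>>[BH2:7][NH2:6].C[C@H](c1c(F)c(F)c(F)c(F)c1F)[CH2:4][OH:8]`. The step drawn here, read from left to right, is a transfer of two hydrogens from an amine borane to a carbonyl group. Partner A is `[BH3-:7][NH3+:6]`, which bears H6, H7, N6 and B7, and partner B is `C[C@@H]([CH:4]=[O:8])c1c(F)c(F)c(F)c(F)c1F`, which bears C4 and O8.

We start with what the drawing tells us. In partner A, H6 stands on N6 and H7 stands on B7, and N6 and B7 are bonded to each other. In partner B, C4 is the aldehyde carbon, double bonded to O8, and it is joined to a stereocentre carrying a methyl group and a pentafluorophenyl ring. Two bonds form, H6-O8 and H7-C4, and two break, H6-N6 and B7-H7. C4-O8 drops to a single bond. Three things stay open for us here. Does the path run through one stage or several? Which partner gives up charge? What does it cost to bend each partner into shape?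

Let us look at the geometry of the saddle point. The optimised structure has lengths of 1.37 Å for H6-O8 and 1.42 Å for H7-C4 and 1.14 Å for H6-N6 and 1.35 Å for B7-H7 at the transition state. The two breaking bonds begin with H6-N6 measuring 1.03 Å at the reactant end of the path and B7-H7 measuring 1.23 Å. The two forming bonds finish with H6-O8 measuring 0.97 Å at the product end of the path and H7-C4 measuring 1.11 Å.

Lengths of different bonds are hard to set side by side, and so we turn to bond orders. Charges are IAO charges and bond orders are Wiberg bond orders in the IAO basis, at B3LYP-D3(BJ)/def2-SVP. How far has each bond come? Around H6, H6-O8 has made 30% of its change in bond order at the transition state, and H6-N6 has made 30% of its change in bond order. Along the path H6-O8 and H6-N6 change together. Around H7, H7-C4 has made 42% of its change in bond order at the transition state, and B7-H7 has made 44% of its change in bond order. Over the four bonds the calculation reaches a synchronicity of 0.88 at the transition state. On average the four forming and breaking bonds stand at 36% of their change in bond order at the transition state, and the transition state is early. As for the stages, the path has a single stage.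

Now the charge. Partner A has given up 0.25 e of charge at the transition state, and partner B has taken up 0.25 e of charge at the transition state. Among the frontier orbitals, the gap from the HOMO of partner B to the LUMO of partner A at B3LYP-D3(BJ)/def2-SVP, 7.4 eV, is larger than the gap from the HOMO of partner A to the LUMO of partner B at B3LYP-D3(BJ)/def2-SVP, 6.2 eV.

Energies come next, and they need a footing: unless something else is named, an energy here is an electronic energy at PBE0-D3(BJ)/def2-TZVP on geometries from B3LYP-D3(BJ)/def2-SVP in the gas phase, and a barrier is counted from the separated molecules. For the bending of the partners, the electronic distortion energy of partner B at B3LYP-D3(BJ)/def2-SVP in the gas phase, 15.2 kcal/mol, is smaller than that of partner A, 18.4 kcal/mol. Opposite that cost stands an electronic interaction energy of -35.4 kcal/mol between the two distorted partners at the transition state at B3LYP-D3(BJ)/def2-SVP in the gas phase.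

How high is the barrier? The calculation gives a 7.0 kcal/mol barrier in electronic energy above the complex of the two partners at PBE0-D3(BJ)/def2-TZVP//B3LYP-D3(BJ)/def2-SVP in the gas phase. The second figure for this step is a -2.6 kcal/mol barrier in electronic energy above the separated molecules at PBE0-D3(BJ)/def2-TZVP//B3LYP-D3(BJ)/def2-SVP in the gas phase. The minus sign means that the saddle point lies below the separated molecules, which first bind to a complex 9.6 kcal/mol below them. And where does the step end? It closes with a reaction energy in electronic energy between the separate, relaxed molecules of the two sides at PBE0-D3(BJ)/def2-TZVP//B3LYP-D3(BJ)/def2-SVP in the gas phase that comes to -23.7 kcal/mol.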